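A: Take the reactant as drawn, `C[O:8][CH2:2][C:1](C)(C)[O:7]O`. C1 bears two methyl groups, the hydroperoxy oxygen O7 and the methylene carbon C2. C2 bears two hydrogens and the methoxy oxygen O8.

B: And the product?

A: The product is `C[O:8][C:1](C)(C)[CH2:2][O:7]O`. The two oxygen groups have changed places on the two neighbouring carbons. The carbon-carbon bond between C1 and C2 is there on both sides.

B: Which bonds change, then?

A: Four of them. C1-O8 forms and C2-O7 forms. C1-O7 breaks and C2-O8 breaks. The four reacting atoms make a ring of four at the saddle point.

B: What would one expect from the drawings alone?

A: A forecaster who saw only the structures pictured both oxygens bridging the carbon-carbon bond. The forecaster reasoned that the methoxy oxygen is the better donor and should bridge more readily. It therefore expected the departure of O8 from C2 to be advanced. The forecaster thought the hydroperoxy oxygen a weaker donor, so that its new bond to C2 should come later and should still be long. The forecaster also argued that the tertiary C1 could carry partial positive charge, which would let O7 drift away from it.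

B: And the cost?

A: The forecaster judged such an exchange to be intrinsically expensive. It reasoned that two carbon-oxygen bonds would be partly broken at once in a four-centre arrangement. It expected no relief from charge separation either.

B: Good. Now the geometry at the saddle point.

A: The calculation gives 2.02 Å for C1-O8 and 1.97 Å for C2-O7 and 2.17 Å for C1-O7 and 1.87 Å for C2-O8 at the transition state.

B: So how do the two lengths at C2 stand against what was said beforehand?

A: On the breaking bond at C2: the forecast of 1.95 Å for C2-O8 is 0.08 Å longer than the calculated value and counts as a hit. On the forming bond at C2: the forecast of 2.05 Å for C2-O7 is 0.08 Å longer than the calculated value and counts as a hit.

B: Lengths of forming and breaking bonds are awkward to set side by side. Is there a common measure?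

A: Bond orders, with this convention: by bond order is meant the Wiberg bond order in the IAO basis, by charge the IAO charge, at B3LYP-D3(BJ)/def2-SVP on the data set's geometries. For the two bonds that break, the bond order of C2-O8 at the transition state, 0.44, is larger than that of C1-O7, 0.23. For the two that form, the bond order of C1-O8 at the transition state, 0.32, and that of C2-O7, 0.36, are about the same.

B: How far has each come as a share of its own change?

A: At C2, C2-O8 has made 57% of its change in bond order at the transition state, and C2-O7 has made 36% of its change in bond order. On these two bonds: the blind forecast that C2-O8 would be further along than C2-O7 at the transition state holds: at the transition state, C2-O8 is further along than C2-O7.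

B: And at C1?

A: There C1-O7 has made 78% of its change in bond order at the transition state, and C1-O8 has made 33% of its change in bond order. In the calculation, C1-O7 is further along than C1-O8 at the transition state.

B: The forecaster spoke of positive charge on C1. What sits on the ring atoms?

A: The calculation puts a charge of 0.29 e on C1 at the transition state and a charge of -0.02 e on C2. The oxygens carry a charge of -0.40 e on O7 and a charge of -0.50 e on O8.

B: Which side does the saddle point look like?

A: Over the four bonds, on average the four forming and breaking bonds stand at 51% of their change in bond order, and the transition state is central.

B: Then the energies. What is the convention?

A: Here energies are given in electronic energy at B3LYP-D3/TZVP in the gas phase, unless something else is named, and a barrier is counted from the reactant as the data set optimised it on its own. Bond orders and charges are ours, at B3LYP-D3(BJ)/def2-SVP on the geometries of the RGD1 data set; the energies are that set's own, at B3LYP-D3/TZVP; the set assigned the saddle point to this reaction with a trained classifier, and it reports no path followed from it at a DFT level.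

B: How high is the barrier?

A: The calculation gives a barrier in electronic energy at B3LYP-D3/TZVP in the gas phase (above the reactant as the data set optimised it on its own) that comes to 72.8 kcal/mol. On the height: the blind forecast of 60.0 kcal/mol for the barrier in electronic energy at B3LYP-D3/TZVP in the gas phase (above the reactant as the data set optimised it on its own) lies 12.8 kcal/mol under the calculated value.

B: How do the two sides compare?

A: The calculation gives a 1.3 kcal/mol reaction energy in electronic energy at B3LYP-D3/TZVP in the gas phase (between the molecules of the two sides, each as the data set optimised it on its own).

B: And the way back?

A: For the back reaction the calculation gives a reverse barrier in electronic energy at B3LYP-D3/TZVP in the gas phase (above the product as the data set optimised it on its own) that comes to 71.5 kcal/mol.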